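Bonds to make, reading `C1(Nc2ccc(NC(=O)[C:7]#[CH:5])cc2/C1=C/c1c(C)nc[nH]1)=O.c1c([N:2]=[N+:3]=[N-:1])ccc(c1)OC>>C(=O)(Nc1cc2c(NC(/C2=C\c2c(nc[nH]2)C)=O)cc1)[c:7]1[n:1][n:3][n:2]([cH:5]1)-c1ccc(OC)cc1`: C5-N2 and C7-N1. Bonds to break outright: none. C5-C7, N2-N3 and N3-N1 all reappear as ring bonds in the product, which holds a five-membered triazole ring. In kind, the step is a cycloaddition of an azide to a terminal alkyne that gives the 1,4-triazole.

What sits on the reacting atoms? C5 is the terminal alkyne carbon and bears only its hydrogen. C7 bears the amide carbonyl. The rest of the substrate, the fused lactam and its methyl-bearing imidazole, is joined to C7 only through that amide. On the azide, N2 bears the anisyl ring, N3 is the central nitrogen with the formal plus charge, and N1 is the terminal nitrogen with the formal minus charge. Keep the pairing straight: C5 bonds to N2, the nitrogen with the ring on it, and C7 bonds to the terminal N1. In the reactants C5-C7 is drawn triple, and N2-N3 and N3-N1 are drawn double. OrbMol v2 (a neural network potential) supplied both energies and geometries. The potential was trained to match ωB97M-V with def2-TZVPD. A small network taught on like steps at the potential's target DFT level corrected geometries and energies alike.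

Open questions for the saddle point: how long are the new bonds there, and are they equal in length? C5-N2 at the saddle point, 2.11 Å, is shorter than C7-N1, 2.22 Å. For comparison, the product has a C5-N2 length of 1.35 Å at the end of the path and a C7-N1 distance of 1.36 Å at the end of the path.

Now the electrons. Throughout these notes, bond orders (Wiberg) and charges were taken from GFN2-xTB. How much bonding do the new links show at the saddle point? The calculation shows a bond order of 0.24 for C5-N2 in the transition structure and a bond order of 0.23 for C7-N1. And what of the bonds drawn multiple in the reactants? The same structure has a bond order of 2.57 for C5-C7 in the transition state, a bond order of 1.46 for N2-N3 and a bond order of 2.08 for N3-N1.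

Now the energy. For the rest, barriers count from the separated molecules, in gas-phase electronic energy. How large is the barrier? The climb comes out as an activation barrier of 16.9 kcal/mol. And where do the two sides of the reaction lie against each other? The overall balance comes to a reaction energy of -80.9 kcal/mol between the isolated, relaxed molecules of both sides. The barrier rests on a single starting conformer.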